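Bonds to track in `COC/[C:4](=[N:5]\C)[O:8][c:3]1ccccc1>>COC[C:4]([N:5](C)[c:3]1ccccc1)=[O:8]`: C3-N5 has to be made and C3-O8 has to be broken. The step drawn here, read from left to right, is a Chapman rearrangement. The reactant is a phenyl imidate built around C4, which carries a double bond to N5, a single bond to O8 and a methoxymethyl group. That group reaches C4 through its methylene carbon, and its ether oxygen ends in a methyl group. N5 bears a methyl group of its own. O8 links C4 to C3, and C3 is one carbon of a six-membered ring with no substituent apart from O8. Across the step C3 passes from O8 to N5, over the three-atom chain O8, C4, N5. O8-C4 rises to a double bond, and C4-N5 drops to a single bond. The product is an amide: N5 is bonded to three carbons, namely C3, C4 and the methyl carbon, and O8 is a carbonyl oxygen with C4 as its one neighbour. The barriers told here are electronic energies, all at B3LYP-D3(BJ)/def2-SVP; every structure stays as optimised in the gas phase; a solvent model changes the energy alone; every barrier is taken from the reactant at its lowest located minimum. This step's barrier is 40.7 kcal/mol in the gas phase and 39.1 kcal/mol in a conductor-like polarizable continuum model of toluene, and the shift is -1.6 kcal/mol. Taking the 151 counted steps of the class together, the median of the shifts is -1.1 kcal/mol, and -1.9 kcal/mol to -0.6 kcal/mol is the span of eight in ten; this step, itself counted, lies within that span. For a further step that belongs to this class, the class's rule gives that step's barrier in the conductor-like model of toluene as the one in the gas phase less 1.1 kcal/mol; the margin that goes with the estimate is 0.8 kcal/mol (so far does the span reach from its median); the margin is as wide as the shift scatters in the class and says nothing of a model's accuracy; more than half of the median shift is margin here (0.8 kcal/mol of 1.1 kcal/mol): the direction carries to a further step, the size much less so. With this step's own numbers the rule reads 40.7 kcal/mol less 1.1 kcal/mol, or 39.6 kcal/mol, while the conductor-like model of toluene gives 39.1 kcal/mol, a distance of 0.5 kcal/mol, inside the margin; had nothing been taken off, 1.6 kcal/mol would lie between the two.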